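I start where the forecaster started. On seeing `CO[C:1](C)(C)[C:5]#[N:2]>>CO[C:1](C)(C)[N+:2]#[C-:5]`, the forecaster thought of a shift of a carbon group across the cyano group.

Let me lay out what is drawn. The reactant is `CO[C:1](C)(C)[C:5]#[N:2]`. C1 carries a methoxy group, two methyl groups and the cyano carbon C5. C5 is triply bonded to N2. In the product, `[C-:5]#[N+:2][C:1](C)(C)OC`, C1 is attached to N2, and C5 is the terminal atom with a formal negative charge, while N2 has a formal positive charge. So C1-C5 breaks. C1-N2 forms. C1, C5 and N2 make a ring of three atoms at the transition state. That much I can read off the page.

Now the forecast. The forecaster pictured C1 bridging the cyano unit, partly bonded to both of its ends. It reasoned that such an arrangement would separate charge, with positive character on the migrating carbon and a cyanide-like partner. The forecaster argued that the methoxy oxygen next to C1 should spread that positive charge with its lone pair. It thought the two methyl groups would help as well. The forecaster concluded that the barrier should therefore be brought down relative to a plain alkyl migration. The forecaster also judged that the product would lie above the reactant, since it carries formal charges and a carbanionic end. It inferred that the transition state should therefore be late. On the lengths, the forecaster expected the new bond to N2 to be the shorter of the two partial bonds, and it expected the breaking bond to C5 to be a little longer.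

I commit to checking geometry before energy. I fix the ends of the path. The calculation gives a C1-C5 distance of 1.49 Å at the reactant end of the path, and for the new bond a C1-N2 distance of 1.45 Å at the product end of the path. At the saddle point the calculation finds 2.31 Å for C1-N2 and 2.24 Å for C1-C5 at the transition state. The mode that carries the molecule over the top has a single imaginary frequency of 286i cm-1. Which bond moves in it? Of the stretching of the two forming and breaking bonds in the imaginary mode, C1-C5 makes up 63%.

Next, how far has each bond come? I need a convention: by bond order is meant the Wiberg bond order in the IAO basis, by charge the IAO charge, at B3LYP-D3(BJ)/def2-SVP. With that settled, the calculation shows C1-C5 with a bond order of 0.27 at the transition state and C1-N2 with a bond order of 0.19. As progress, C1-C5 has made 75% of its change in bond order, whereas C1-N2 has made 19% of its change in bond order. For the pair, on average the two forming and breaking bonds stand at 47% of their change in bond order. On the sequence, along the path C1-N2 lags behind C1-C5, and the path runs in one stage.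

Where does the charge go? I take C1, the migrating carbon. The calculation gives a charge of 0.22 e on C1 at the reactant end of the path and then a charge of 0.40 e on C1 at the transition state. On the cyano carbon it gives a charge of 0.10 e on C5 at the reactant end of the path and then a charge of -0.26 e on C5 at the transition state. On nitrogen it gives a charge of -0.23 e on N2 at the reactant end of the path and then a charge of -0.33 e on N2 at the transition state.

Now I need energies. A word on the convention: what follows is electronic energy at ωB97M-V/def2-TZVP on geometries from B3LYP-D3(BJ)/def2-SVP in the gas phase wherever nothing else is named, with each barrier counted from the minimum at the reactant end of the path. How high is the climb? The calculation gives a barrier of 49.9 kcal/mol in electronic energy above the minimum at the reactant end of the path at ωB97M-V/def2-TZVP//B3LYP-D3(BJ)/def2-SVP in the gas phase. I check the other functionals too: on this one geometry the barrier in electronic energy above the minimum at the reactant end of the path in the gas phase comes to 51.4 kcal/mol at B3LYP-D3(BJ)/def2-SVP, 51.5 kcal/mol at M06-2X/def2-TZVP and 49.9 kcal/mol at ωB97M-V/def2-TZVP. For the two ends of the path the calculation gives a reaction energy of 15.0 kcal/mol in electronic energy between the minima at the two ends of the path at ωB97M-V/def2-TZVP//B3LYP-D3(BJ)/def2-SVP in the gas phase.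

Now the verdicts, one guess at a time. On the height: the blind forecast of 42.0 kcal/mol for the barrier in electronic energy above the minimum at the reactant end of the path at ωB97M-V/def2-TZVP//B3LYP-D3(BJ)/def2-SVP in the gas phase came out 7.9 kcal/mol too low. On where the saddle point stands along the path: the blind forecast that the transition state would be late does not hold: the transition state is central. On the forming bond: the blind forecast of 1.90 Å for C1-N2 at the transition state came out 0.41 Å too short. On the breaking bond: the forecast of 2.05 Å for C1-C5 came out 0.19 Å too short.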